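The bonds to be made and broken are read from the two sides as drawn: `F[C:2][F:9].CC[C:8]#[C:1]Cl>>CC[C:8]1=[C:1](Cl)[C@@:2]1(F)[F:9]`. As drawn, from left to right, this step is an addition of a singlet carbene to an alkyne (a cyclopropene forms). The left side holds two molecules. `F[C:2][F:9]` is difluorocarbene, a single carbon, C2, bearing two fluorine atoms; `CC[C:8]#[C:1]Cl` is an alkyne whose triple bond joins C8 and C1. C1 carries the chlorine atom and C8 the ethyl group, so the two ends of the triple bond are unlike. The right side holds one molecule, `CC[C:8]1=[C:1](Cl)[C:2]1(F)[F:9]`, with a three-membered ring of C1, C8 and C2. New on the product side are C2-C8 and C2-C1, both at C2, which has two bonds on the left and four on the right. C8-C1 drops to a double bond: one of its three bonds is gone, and no pair of bonded atoms comes apart. The class is one in which two molecules become one; the level is B3LYP-D3(BJ)/def2-SVP in the gas phase, for geometries and harmonic frequencies too; the two reaction energies told here are taken between the separate, relaxed molecules of the two sides, as the product side's energy less the reactant side's; free energies are for ideal gases at 298.15 K, each species at 1 atm. A correction of +15.0 kcal/mol leads from this step's reaction energy of -60.8 kcal/mol in electronic energy to -45.8 kcal/mol in free energy. The entropy term alone comes to +12.4 kcal/mol: the product is one molecule where two moved and turned freely, and that motion is now vibration; the remaining +2.6 kcal/mol of the correction comes from zero-point energy and thermal enthalpy. Over all 22,021 computed steps in which two molecules become one, whatever their class, none larger than 28 non-hydrogen atoms, the median correction is +18.1 kcal/mol, four in five from +16.1 kcal/mol to +19.7 kcal/mol; for a similar step of a class not counted here: add 18.1 kcal/mol to its electronic reaction energy; margin 2.0 kcal/mol. The margin is too narrow for some kinds of joining, though, whose correction is only about 15 kcal/mol. +16.0 kcal/mol is the median correction of 239 counted steps of this one class; four in five of them lie from +15.2 kcal/mol to +16.9 kcal/mol; this step's own correction lies under that range. For a further step of the class: add 16.0 kcal/mol to its electronic reaction energy to obtain the one in free energy; margin 0.9 kcal/mol (how far that range reaches from its median); it is the correction's spread that the margin measures: how accurate the reaction energy is at this level is another matter. For this step the coarser estimate is -42.7 kcal/mol, the computed value -45.8 kcal/mol: 3.1 kcal/mol away, outside the coarser rule's margin of 2.0 kcal/mol. Worked with the class's median, -60.8 kcal/mol plus 16.0 kcal/mol comes to -44.8 kcal/mol, 1.0 kcal/mol from the computed -45.8 kcal/mol, outside the class's margin of 0.9 kcal/mol; here the class's rule comes nearer. With the geometries unchanged, a better level, ωB97M-V/def2-TZVP, gives this step an electronic reaction energy of -54.7 kcal/mol.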